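Both paths start from one ring skeleton, a four-membered cyclobutenone with a methyl group on one ring carbon and a trimethylsilylmethyl group on another. The Z-alkene path is drawn as `C[Si](C)(C)C[C:5]1=[CH:6][C:1](=O)[C@H:8]1C>>C[Si](C)(C)C/[C:5](=[CH:8]\C)[CH:6]=[C:1]=O`. The E-alkene path is drawn as `C[Si](C)(C)C[C:5]1=[CH:6][C:1](=O)[C@@H:8]1C>>C[Si](C)(C)C/[C:5](=[CH:8]/C)[CH:6]=[C:1]=O`. The two drawings carry the same atoms under the same labels. They part in the arrangement around the alkene of the product. The reactants are drawn as mirror images, but the handedness at C8 is arbitrary, and either enantiomer can take either path.

What happens to the ring? The drawings give one answer for both paths. C1, the carbonyl carbon, is bonded to C8, the carbon with the methyl group, and C1-C8 breaks. C5 carries the silicon-bearing group and is joined to C6 by the ring's double bond. As the ring opens, C6-C5 drops to a single bond. C5-C8 rises to a double bond, and C1-C6 rises to a double bond, which leaves C1 as the middle carbon of a ketene.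

With the bonds alike, the paths go by the name of their alkene, and that name hangs on where the methyl group ends up. In `C/[CH:8]=[C:5](/[CH:6]=[C:1]=O)C[Si](C)(C)C` the methyl group on C8 stands cis to the trimethylsilylmethyl group on C5. In `C/[CH:8]=[C:5](\[CH:6]=[C:1]=O)C[Si](C)(C)C` it stands cis to the ketene arm. Two questions stay open. How far has C1-C8 stretched at each transition state? And what barrier does each path have?

The breaking bond comes up for inspection now. For bonds and atoms alike, the bond orders are of Wiberg's kind, in the IAO basis and the charges are IAO charges, at B3LYP-D3(BJ)/def2-SVP. The Z-alkene path comes to C1-C8 at 2.08 Å at the Z-alkene transition state. The E-alkene path comes to C1-C8 at 2.12 Å at the E-alkene transition state.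

How high does each path go from the common zero? Barriers are counted from the reactant at its lowest located minimum; unless something else is named they are given in electronic energy, in the gas phase, at ωB97M-V/def2-TZVP//B3LYP-D3(BJ)/def2-SVP. For the two ring openings, going from the E-alkene path to the Z-alkene path lowers the barrier in electronic energy above the reactant at its lowest located minimum at ωB97M-V/def2-TZVP//B3LYP-D3(BJ)/def2-SVP in the gas phase by 3.6 kcal/mol, from 31.9 kcal/mol to 28.3 kcal/mol. In the calculation, the Z-alkene path is favoured over the E-alkene path, of the paths computed.

What sets the two saddle points apart? The breaking bond is the place to look. Set beside each other, C1-C8 at the Z-alkene transition state, 2.08 Å, is shorter than that bond at the E-alkene transition state, 2.12 Å. Where on the path does each saddle point stand? The transition state is central in both paths. Do the two carbons of the breaking bond carry different charges at this point? The two paths are about the same in the charge on C1 and the charge on C8, all at the transition state.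

The ends of the paths are a separate question: how do the two products stand against the reactant? The reaction energy in electronic energy between the reactant and the product, each at its lowest located minimum at ωB97M-V/def2-TZVP//B3LYP-D3(BJ)/def2-SVP in the gas phase on the E-alkene path, 3.6 kcal/mol, is higher than that on the Z-alkene path, 1.8 kcal/mol.

How far does the gap between the barriers hang on the level of theory? The barriers can also be read at the level used for the geometries. The barrier in electronic energy above the reactant at its lowest located minimum at B3LYP-D3(BJ)/def2-SVP in the gas phase on the Z-alkene path, 25.1 kcal/mol, is lower than that on the E-alkene path, 28.7 kcal/mol.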